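I start with what is drawn: `CC[C:7](C)=[N+:4]=[N-:5].c1coc([C:1]#[CH:3])n1>>CC[C@@:7]1(C)[N:4]=[N:5][CH:3]=[C:1]1c1ncco1`. C7 carries a methyl and an ethyl group, and it is bonded to N4, with N5 at the end of the chain. N4 has the formal positive charge and N5 the formal negative one. C1 carries the oxazole ring. C3, at the other end of the triple bond, carries a hydrogen.

Two bonds form: C7-C1 and N5-C3. C7-N4 drops to a single bond. C1-C3 is a triple bond on the left and a double bond on the right. In the product, C7 is joined to four different groups: methyl, ethyl, N4 and C1. Both formal charges are gone.

As drawn, from left to right, this step is a 1,3-dipolar cycloaddition of a diazo compound to an alkyne.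

At the saddle point the reacting atoms form a ring of five atoms: C7, N4, N5, C3 and C1. I take that saddle point and the minima on both sides as optimised at B3LYP-D3(BJ)/def2-SVP in the gas phase. Every other level here is a single point on those geometries. Here the level is B3LYP-D3(BJ)/def2-SVP in the gas phase, energies are told in electronic energy and a barrier is measured from the separated molecules, save where something else is named.

Now my questions. What does each change of level do to the barrier? How high is the barrier at each level? What energy separates the two sides?

I take the shifts first, beginning with the dispersion term. At B3LYP-D3(BJ)/def2-SVP, in electronic energy, the D3(BJ) dispersion term lowers the barrier, counted from the separated molecules, by 8.7 kcal/mol. Next I swap the whole level. In electronic energy in the gas phase, the change from B3LYP-D3(BJ)/def2-SVP to M06-2X/def2-TZVP//B3LYP-D3(BJ)/def2-SVP raises the barrier, counted from the separated molecules, by 5.3 kcal/mol. I make one more swap. In electronic energy in the gas phase, the change from B3LYP-D3(BJ)/def2-SVP to ωB97M-V/def2-TZVP//B3LYP-D3(BJ)/def2-SVP raises the barrier, counted from the separated molecules, by 3.7 kcal/mol.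

Now the barriers themselves, in the same order. I write down a 2.2 kcal/mol barrier at B3LYP-D3(BJ)/def2-SVP in the gas phase, in electronic energy, above the separated molecules. Beside it goes a 10.9 kcal/mol barrier at B3LYP/def2-SVP//B3LYP-D3(BJ)/def2-SVP in the gas phase, in electronic energy, above the separated molecules. The next entry is a 7.5 kcal/mol barrier at M06-2X/def2-TZVP//B3LYP-D3(BJ)/def2-SVP in the gas phase, in electronic energy, above the separated molecules. My last barrier is a 5.9 kcal/mol barrier at ωB97M-V/def2-TZVP//B3LYP-D3(BJ)/def2-SVP in the gas phase, in electronic energy, above the separated molecules.

That leaves the two ends of the step, with the ring closed on the right. I note a reaction energy of -64.4 kcal/mol at B3LYP-D3(BJ)/def2-SVP in the gas phase, in electronic energy, between the separate, relaxed molecules of the two sides. Beside it goes a reaction energy of -55.5 kcal/mol at B3LYP/def2-SVP//B3LYP-D3(BJ)/def2-SVP in the gas phase, in electronic energy, between the separate, relaxed molecules of the two sides. The next entry is a reaction energy of -62.2 kcal/mol at M06-2X/def2-TZVP//B3LYP-D3(BJ)/def2-SVP in the gas phase, in electronic energy, between the separate, relaxed molecules of the two sides. I finish with a reaction energy of -67.0 kcal/mol at ωB97M-V/def2-TZVP//B3LYP-D3(BJ)/def2-SVP in the gas phase, in electronic energy, between the separate, relaxed molecules of the two sides.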